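Begin at the reactant end of the path, before any bond has started to change. The reaction as drawn is `C[C@@H:3]1[C:5](=O)[CH:7]=[C:1]1c1ccccc1Cl>>C/[CH:3]=[C:1](\c1ccccc1Cl)[CH:7]=[C:5]=O`. As drawn, from left to right, this step is an electrocyclic ring opening of a cyclobutenone to a vinylketene.

The reactant is a four-membered carbocycle that holds a ketone carbon and a carbon-carbon double bond. Going round the ring by its labels, C3 is bonded to C5, C5 to C7, C7 to C1, and C1 back to C3. C5 is the carbonyl carbon, and its oxygen is no member of the ring. C7 and C1 share the ring double bond. C3 is the one saturated carbon of the ring: it bears a methyl group and a hydrogen, and it is drawn as a stereocentre. C7 bears a hydrogen. C1 bears an aryl group, a phenyl ring with a chlorine in the ortho position. The carbonyl carbon therefore has C3 and C7 as its two neighbours in the ring, and the aryl-bearing C1 is bonded directly to the methyl-bearing C3.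

Now the changes, as the two drawn structures give them. C5-C3 breaks, and this is the one bond lost between the two ends. No pair of atoms that starts unbonded ends up bonded. The other three changes are changes of order: C5-C7 rises to a double bond, C1-C3 rises to a double bond, and C7-C1 drops to a single bond. The carbon-oxygen bond at C5 is drawn double on both sides, and the bonds to the methyl group, the aryl group and the chlorine are drawn alike on both sides.

The product is an open chain of the four former ring carbons, joined in the order C3, C1, C7, C5. C5 now stands at one end of this chain, doubly bonded both to its oxygen and to C7, which still bears its hydrogen. That end is the ketene unit. C1 still bears the aryl group and stands between C7 and C3. At the other end, C3 still bears the methyl group and its hydrogen, and it is no longer a stereocentre, being a carbon of a double bond.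

At B3LYP-D3(BJ)/def2-SVP in the gas phase: electronic energies, counted from the minimum at the reactant end of the path; a bond's progress is the share made of its change in Wiberg bond order between the path's two ends. 25.2 kcal/mol is the barrier, +1.4 kcal/mol the reaction energy. At the saddle point C5-C3 measures 2.09 Å (bond order 0.42). The breaking bond has come 56% of its way at the saddle point; the 632 steps of its class computed alike show a median of 59%, eight of ten between 56% and 63%: this step lies at the lower edge of that span, within a point of its end. Cut in two at their median reaction energy, -1.5 kcal/mol, these steps part so: the half with the lower reaction energies has its saddle points at a median of 58%, the other half at 60%: in this class the bonds have come less far at the saddle points of the steps with the lower reaction energies; this step is of the half with the higher reaction energies. Its class beside two others computed alike, in the order of their median reaction energies; each gives that median and the median of how far the bonds have come at the saddle points: 158 steps of the kind a 1,3-dipolar cycloaddition of an azimine to an alkyne: -51.5 kcal/mol, 30%; 32 steps of the kind a cycloreversion of a primary ozonide to a carbonyl oxide and a carbonyl compound: -10.1 kcal/mol, 54%; this step's own class, 632 steps: -1.5 kcal/mol, 59%. Eight of ten or more of the steps of this step's class keep within 4 points of its median; allow for as much on a next step of the class; less far the lower that next step's reaction energy.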